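How far does the barrier of `CC(=O)[N-:6][N+:7](C)=[CH2:8].C1CC1[CH:2]=[CH2:5]>>CC(=O)[N:6]1[N:7](C)[CH2:8][C@@H:2](C2CC2)[CH2:5]1`, with C8-C2 and N6-C5 to be made, depend on the kind of calculation behind it?

As drawn, from left to right, this step is a 1,3-dipolar cycloaddition of an azomethine imine to an alkene.

Begin with the bonds. C8-C2 forms and N6-C5 forms. No bond breaks as drawn: C8-N7 drops to a single bond, and C2-C5 drops to a single bond.

Now the molecules that carry these bonds. The azomethine imine `[CH2:8]=[N+:7](C)[N-:6]C(C)=O` is a chain running from N6 through N7 to C8. N6 bears the acetyl group and a formal negative charge, and it has no hydrogen. N7 bears a methyl group and a formal positive charge, and it is doubly bonded to C8. C8 is a methylene end, with two hydrogens and no other substituent.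

The alkene `[CH2:5]=[CH:2]C1CC1` has two different ends. C2 bears a cyclopropyl group and one hydrogen, and C5 is a methylene end with two hydrogens. The new bonds pair the ends of the two molecules in one particular way: the carbon end of the azomethine imine, C8, joins the alkene carbon that carries the cyclopropyl group, C2, and the nitrogen end, N6, joins the unsubstituted alkene carbon, C5.

The product `CC(=O)[N:6]1[CH2:5][C@H:2](C2CC2)[CH2:8][N:7]1C` has a new five-membered ring, made of N6, N7, C8, C2 and C5, with the two nitrogens still bonded to each other and no formal charges left. C2 is now a stereocentre, and its three-membered ring is intact.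

The geometries come from B3LYP-D3(BJ)/def2-SVP; the barriers, electronic energies in the gas phase, count from the separated molecules. From B3LYP-D3(BJ)/def2-SVP to B3LYP-D3(BJ)/def2-TZVP this step's barrier goes from 6.9 kcal/mol to 10.9 kcal/mol: by +4.0 kcal/mol. In its class, 95 steps computed alike, the same change comes to +4.2 kcal/mol in the median and to between +3.5 kcal/mol and +5.0 kcal/mol in eight of ten: this step lies inside that span. The barrier at B3LYP-D3(BJ)/def2-SVP with the class's median added came within 0.8 kcal/mol of the barrier at B3LYP-D3(BJ)/def2-TZVP in eight of ten or more of these steps: allow for as much on a next step of the class. For this step the sum is 11.1 kcal/mol and the barrier at B3LYP-D3(BJ)/def2-TZVP 10.9 kcal/mol: 0.2 kcal/mol apart, within the allowance; with nothing added the two barriers lie 4.0 kcal/mol apart; this step is one of the 95 steps counted.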